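`[c:5]1c(-n2c(-c3ccccc3)cc3CCCCc32)cc(c(O)c1N(C(=O)C)C[CH:9]=[CH2:1])C(O)=O`

C1-C5 is the one bond that has to form in `[c:5]1c(-n2c(-c3ccccc3)cc3CCCCc32)cc(c(O)c1N(C(=O)C)C[CH:9]=[CH2:1])C(O)=O>>OC(=O)c1cc(-n2c3CCCCc3cc2-c2ccccc2)[c:5]2c(N(C(C)=O)C[CH:9][CH2:1]2)c1O`. None has to break. C1-C9, the double bond of the allyl group, turns into a single bond. In the reactant the unpaired electron sits on C5, and in the product it sits on C9.

The step is an attack of an aryl radical on an allyl group that makes a six-membered ring.

What stands next to the reacting atoms? C5 is a ring carbon between two substituted ring carbons. One bears the amide nitrogen, which also carries the acetyl and allyl groups. The other bears the nitrogen of a five-membered ring with a phenyl group on it. C9 is joined through a methylene group to the amide nitrogen, and C1 is the methylene end of the double bond. Further round the benzene ring stand a hydroxyl group and a carboxylic acid group.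

How long is the double bond in the reactant? The computation finds C1-C9 at 1.32 Å at the reactant end of the path.

At the transition state, how far apart are C1 and C5, and what has become of C1-C9? The optimised structure has C1-C5 at 2.36 Å at the transition state, alongside C1-C9 at 1.34 Å in the transition state.

And in the product? That structure has C1-C5 measuring 1.51 Å at the product end of the path, alongside C1-C9 at 1.49 Å at the path's product end.

How high does the barrier lie, and where does the step finish in energy? For the energies, counting starts at the starting minimum, in gas-phase free energy (298 K and 1 atm, Grimme's treatment of low modes). OrbMol v2 (a neural network potential) provided both geometries and energies. This step has a barrier that comes to 3.3 kcal/mol. For the whole step there is a -38.8 kcal/mol reaction energy from one end of the path to the other. A single starting conformer lies behind the barrier. The potential aims to copy ωB97M-V/def2-TZVPD.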